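We start at the board with `CC(C)[N:6]=[N+:3]=[N-:5].N#C[C:2]#[C:8]C#N>>CC(C)[n:6]1[n:3][n:5][c:8](C#N)[c:2]1C#N`. An isopropyl group sits on N6, at one end of the azide, and N5 at the other end carries no group. A cyano group sits on C2 and another on C8, the two carbons of the triple bond. Two bonds form, N6-C2 and N5-C8. The product on the right holds a five-membered ring.

The step drawn here, read from left to right, is a 1,3-dipolar cycloaddition of an azide to an alkyne.

What could we say from the drawing alone? The forecaster reasoned that the two cyano groups would make the triple bond strongly electron-poor. The forecaster thought that the alkyl azide would be a modest donor and that this pairing would give a barrier distinctly below that of an unactivated alkyne. The barrier should still carry the cost of bending the azide and the alkyne. The forecaster expected the step to run downhill, with two pi bonds turning into two sigma bonds and a new ring appearing. It reasoned that the cyano groups would take little away from that.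

Before we write any energy, we fix one convention: unless the sentence names something else, read every energy as electronic energy at ωB97M-V/def2-TZVP on geometries from B3LYP-D3(BJ)/def2-SVP in the gas phase and every barrier as measured from the separated molecules. The saddle point then stands at a 13.1 kcal/mol barrier above the separated molecules, in electronic energy at ωB97M-V/def2-TZVP//B3LYP-D3(BJ)/def2-SVP in the gas phase. The blind forecast of 14.0 kcal/mol for the barrier in electronic energy above the separated molecules at ωB97M-V/def2-TZVP//B3LYP-D3(BJ)/def2-SVP in the gas phase proved 0.9 kcal/mol too high, which counts as a hit.

Now we keep this one saddle point and change the kind of energy. With zero-point energy counted, we reach a 13.7 kcal/mol barrier above the separated molecules, in electronic energy with zero-point energy at ωB97M-V/def2-TZVP//B3LYP-D3(BJ)/def2-SVP in the gas phase. Enthalpy brings us to a 13.2 kcal/mol barrier above the separated molecules, in enthalpy at ωB97M-V/def2-TZVP//B3LYP-D3(BJ)/def2-SVP in the gas phase. Free energy comes next, with a 24.4 kcal/mol barrier above the separated molecules, in free energy (harmonic, 1 atm) at ωB97M-V/def2-TZVP//B3LYP-D3(BJ)/def2-SVP in the gas phase.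

The treatment of low modes after Grimme gives each vibration an entropy between that of a harmonic oscillator and that of a free rotor, closer to the rotor the softer the vibration, while zero-point energy and enthalpy stay harmonic. That treatment gives us a 25.0 kcal/mol barrier above the separated molecules, in free energy (low modes after Grimme, 1 atm) at ωB97M-V/def2-TZVP//B3LYP-D3(BJ)/def2-SVP in the gas phase. Turning to the standard state, we write a 22.5 kcal/mol barrier above the separated molecules, in free energy (harmonic, 1 M) at ωB97M-V/def2-TZVP//B3LYP-D3(BJ)/def2-SVP in the gas phase. Beside it goes a 23.1 kcal/mol barrier above the separated molecules, in free energy (low modes after Grimme, 1 M) at ωB97M-V/def2-TZVP//B3LYP-D3(BJ)/def2-SVP in the gas phase.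

Next we hold the geometries still and change the method. On the geometries optimised at B3LYP-D3(BJ)/def2-SVP, the saddle point's and those of the minima on both sides, the barrier in electronic energy above the separated molecules in the gas phase comes to 9.4 kcal/mol at B3LYP-D3(BJ)/def2-SVP, 13.1 kcal/mol at M06-2X/6-311+G(d,p), 15.3 kcal/mol at M06-2X/def2-TZVP, 8.3 kcal/mol at PBE0-D3(BJ)/def2-SVP and 13.1 kcal/mol at ωB97M-V/def2-TZVP.

We can also count each change from the level of the geometry itself. Going from B3LYP-D3(BJ)/def2-SVP to M06-2X/6-311+G(d,p)//B3LYP-D3(BJ)/def2-SVP, in electronic energy in the gas phase, raises the barrier, counted from the separated molecules, by 3.7 kcal/mol. Next on the board, going from B3LYP-D3(BJ)/def2-SVP to M06-2X/def2-TZVP//B3LYP-D3(BJ)/def2-SVP, in electronic energy in the gas phase, raises the barrier, counted from the separated molecules, by 5.9 kcal/mol. Then, going from B3LYP-D3(BJ)/def2-SVP to PBE0-D3(BJ)/def2-SVP//B3LYP-D3(BJ)/def2-SVP, in electronic energy in the gas phase, lowers the barrier, counted from the separated molecules, by 1.1 kcal/mol.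

Solvent comes last on our list. For acetonitrile, at B3LYP-D3(BJ)/def2-SVP, in electronic energy, a conductor-like polarizable continuum model of acetonitrile in place of the gas phase moves the barrier, counted from the separated molecules, by 0.6 kcal/mol: the two values count as about the same. The second acetonitrile entry is this: at B3LYP-D3(BJ)/def2-SVP, in electronic energy, the SMD (solvation model based on density) continuum model of acetonitrile in place of the gas phase lowers the barrier, counted from the separated molecules, by 1.1 kcal/mol. For toluene, at B3LYP-D3(BJ)/def2-SVP, in electronic energy, a conductor-like polarizable continuum model of toluene in place of the gas phase moves the barrier, counted from the separated molecules, by 0.3 kcal/mol: the two values count as about the same. Its second entry completes the list: at B3LYP-D3(BJ)/def2-SVP, in electronic energy, the SMD (solvation model based on density) continuum model of toluene in place of the gas phase moves the barrier, counted from the separated molecules, by 0.6 kcal/mol: the two values count as about the same.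

Where does the step lead? The path delivers a reaction energy that comes to -72.9 kcal/mol between the minima at the two ends of the path, in electronic energy at ωB97M-V/def2-TZVP//B3LYP-D3(BJ)/def2-SVP in the gas phase. We also note a reaction energy that comes to -65.5 kcal/mol between the minima at the two ends of the path, in electronic energy at B3LYP-D3(BJ)/def2-SVP in the gas phase. The board then takes a reaction energy that comes to -76.8 kcal/mol between the separate, relaxed molecules of the two sides, in electronic energy at ωB97M-V/def2-TZVP//B3LYP-D3(BJ)/def2-SVP in the gas phase. For the energy of the whole step, the blind forecast of -68.0 kcal/mol for the reaction energy in electronic energy between the separate, relaxed molecules of the two sides at ωB97M-V/def2-TZVP//B3LYP-D3(BJ)/def2-SVP in the gas phase proved 8.8 kcal/mol too high.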